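Begin with what is drawn, and trust nothing else yet. In `O=[C:5]([N:2]=[N+:3]=[N-:1])[CH2:9]Cl` the carbonyl carbon C5 carries three things: its oxygen, the azide group through N2, and the methylene carbon C9, which bears a chlorine atom. The products are dinitrogen, `[N:1]#[N:3]`, and `O=[C:5]=[N:2][CH2:9]Cl`. What has to change? C9-N2 forms, C9-C5 breaks, and N2-N3 breaks. C5-N2 rises to a double bond, and N3-N1 ends as the triple bond of dinitrogen. The methylene carbon therefore moves from C5 to N2, and its chlorine stays on it in the drawn product.

Two things remain open. How high is the saddle point of this step? And when somebody quotes "the barrier", which quantity do they mean? Before any figure can be trusted, its terms have to be known: energies are given in electronic energy at ωB97M-V/def2-TZVP//B3LYP-D3(BJ)/def2-SVP in the gas phase, unless something else is named, and a barrier is counted from the reactant at its lowest located minimum. On those terms, the calculation gives the step a 28.2 kcal/mol barrier in electronic energy above the reactant at its lowest located minimum at ωB97M-V/def2-TZVP//B3LYP-D3(BJ)/def2-SVP in the gas phase.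

What does that figure leave out? It treats the nuclei as standing still, and molecules vibrate. Zero-point energy is the vibrational energy that a molecule retains in its lowest vibrational state. Once it is included, the step carries a 25.2 kcal/mol barrier in electronic energy with zero-point energy above the reactant at its lowest located minimum at ωB97M-V/def2-TZVP//B3LYP-D3(BJ)/def2-SVP in the gas phase. How large is that correction on its own? Going from electronic energy to electronic energy with zero-point energy at B3LYP-D3(BJ)/def2-SVP in the gas phase lowers the barrier, counted from the reactant at its lowest located minimum, by 3.1 kcal/mol.

The next kind to examine is enthalpy, and the calculation puts the step at a 25.6 kcal/mol barrier in enthalpy above the reactant at its lowest located minimum at ωB97M-V/def2-TZVP//B3LYP-D3(BJ)/def2-SVP in the gas phase. Taken as a shift, going from electronic energy to enthalpy at B3LYP-D3(BJ)/def2-SVP in the gas phase lowers the barrier, counted from the reactant at its lowest located minimum, by 2.6 kcal/mol.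

What does free energy make of the same saddle point? With every vibration treated as harmonic, the step has a 24.8 kcal/mol barrier in free energy (harmonic, 1 atm) above the reactant at its lowest located minimum at ωB97M-V/def2-TZVP//B3LYP-D3(BJ)/def2-SVP in the gas phase. The corresponding shift needs checking too: going from electronic energy to free energy (harmonic, 1 atm) at B3LYP-D3(BJ)/def2-SVP in the gas phase lowers the barrier, counted from the reactant at its lowest located minimum, by 3.5 kcal/mol.

The harmonic treatment is itself a choice, and a sceptic asks what happens when it is replaced. With the replacement in place, the step comes out with a 24.7 kcal/mol barrier in free energy (low modes after Grimme, 1 atm) above the reactant at its lowest located minimum at ωB97M-V/def2-TZVP//B3LYP-D3(BJ)/def2-SVP in the gas phase.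

One choice is left, the standard state. For the harmonic treatment, the molar standard state brings a 24.8 kcal/mol barrier in free energy (harmonic, 1 M) above the reactant at its lowest located minimum at ωB97M-V/def2-TZVP//B3LYP-D3(BJ)/def2-SVP in the gas phase. For the low modes after Grimme, it brings a 24.7 kcal/mol barrier in free energy (low modes after Grimme, 1 M) above the reactant at its lowest located minimum at ωB97M-V/def2-TZVP//B3LYP-D3(BJ)/def2-SVP in the gas phase.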